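I start with the drawing, as I do with any new substrate: `COC(=O)C[C:2]1=[CH:6][O:8][C:1]1(C)C>>COC(=O)C[C:2]([CH:6]=[O:8])=[C:1](C)C`. On the left is a four-membered ring made of C1, C2, C6 and O8. C1 carries two methyl groups and is bonded to O8. Next to it, C2 carries a methylene group that leads to the ester group. C6 carries one hydrogen and sits between C2 and O8.

The step drawn here, read from left to right, is a four-electron ring opening of a 2H-oxete.

Comparing the two sides of the drawing, O8-C1 breaks and the ring is gone. O8-C6 rises to a double bond, which gives a carbonyl group at C6. C2-C1 rises to a double bond, so the two methyl groups end up on an alkene carbon. C6-C2 drops to a single bond.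

The saddle point and the minima on both sides were optimised at B3LYP-D3(BJ)/def2-SVP, and every other level here is a single point on those structures. How high is the barrier at the geometry's own level? What do the other two levels give for the same structures? And how large is the shift against the first value?

For the energies, here the level is B3LYP-D3(BJ)/def2-SVP in the gas phase, energies are told in electronic energy and a barrier is measured from the reactant at its lowest located minimum, save where something else is named. The geometry's own level gives a 24.8 kcal/mol barrier at B3LYP-D3(BJ)/def2-SVP in the gas phase, in electronic energy, above the reactant at its lowest located minimum. The first single point yields a 24.9 kcal/mol barrier at B3LYP/6-31G(d)//B3LYP-D3(BJ)/def2-SVP in the gas phase, in electronic energy, above the reactant at its lowest located minimum. The second single point yields a 24.2 kcal/mol barrier at B3LYP-D3(BJ)/6-31G(d)//B3LYP-D3(BJ)/def2-SVP in the gas phase, in electronic energy, above the reactant at its lowest located minimum.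

Now for the step from end to end. The geometry's own level gives a reaction energy of -24.8 kcal/mol at B3LYP-D3(BJ)/def2-SVP in the gas phase, in electronic energy, between the reactant and the product, each at its lowest located minimum. The first single point yields a reaction energy of -24.2 kcal/mol at B3LYP/6-31G(d)//B3LYP-D3(BJ)/def2-SVP in the gas phase, in electronic energy, between the reactant and the product, each at its lowest located minimum. The second single point yields a reaction energy of -24.8 kcal/mol at B3LYP-D3(BJ)/6-31G(d)//B3LYP-D3(BJ)/def2-SVP in the gas phase, in electronic energy, between the reactant and the product, each at its lowest located minimum.

Back to the barrier, and the size of each shift. With B3LYP-D3(BJ)/def2-SVP as the reference, B3LYP/6-31G(d)//B3LYP-D3(BJ)/def2-SVP moves the barrier, counted from the reactant at its lowest located minimum, by no more than 0.1 kcal/mol, in electronic energy in the gas phase: the two values count as about the same. For the second single point, with B3LYP-D3(BJ)/def2-SVP as the reference, B3LYP-D3(BJ)/6-31G(d)//B3LYP-D3(BJ)/def2-SVP moves the barrier, counted from the reactant at its lowest located minimum, by no more than 0.6 kcal/mol, in electronic energy in the gas phase: the two values count as about the same.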